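`C[C:3]1([CH:9]=[CH2:6])N[C:5]1(N)[CH2:1]N`

The reactant carries a three-membered ring of C3, C5 and a nitrogen that bears one hydrogen; C3 also bears a methyl group and a vinyl group, attached through C9 with C6 as its methylene end, while C5 bears an amino group and the aminomethyl carbon C1, which holds H1: `C[C:3]1([CH:9]=[CH2:6])N[C:5]1(N)[CH2:1]N>>C/[C:3](N/[C:5](N)=[CH:1]\N)=[CH:9]/[CH3:6]`. In this step a carbon-hydrogen bond forms, a carbon-carbon bond breaks, a carbon-hydrogen bond breaks, two carbon-carbon single bonds become double bonds and a carbon-carbon double bond becomes a single bond; the steps of its class, steps that start from one molecule, taken from two public data sets and computed anew, all share this pattern of bonds between the same elements. Membership goes by the changing bonds and by which of them share an atom, not by what else the molecule bears; the largest member has 10 non-hydrogen atoms. H1 passes from C1 to C6, the methylene end of the vinyl group, so C1-H1 breaks and C6-H1 forms. The ring bond C5-C3 breaks, and the three-membered ring opens to a chain. C5-C1 rises to a double bond, C3-C9 rises to a double bond, and C6-C9 drops to a single bond. At the saddle point the reacting atoms C1, H1, C6, C9, C3 and C5 form a ring of six atoms. In the product the nitrogen links two carbon-carbon double bonds: C5 bears an amino group, C1 bears an amino group and one hydrogen, C3 bears a methyl group, C9 bears one hydrogen, and C6, with three hydrogens, has become a methyl group on C9. The geometries come from B3LYP-D3(BJ)/def2-SVP; the barriers, electronic energies in the gas phase, count from the minimum at the reactant end of the path. 27.8 kcal/mol at B3LYP-D3(BJ)/def2-SVP, 39.1 kcal/mol at ωB97M-V/def2-TZVP: this step's barrier moves by +11.3 kcal/mol between the two. Among the 50 steps of its class computed alike the median move is +6.9 kcal/mol; between +5.2 kcal/mol and +10.1 kcal/mol lie eight of ten: this step lies over the upper end of that span. What to allow for on a next step of this class computed alike: 3.2 kcal/mol around the barrier at B3LYP-D3(BJ)/def2-SVP with the class's median added, as in eight of ten or more of these steps. This step's own barriers, 27.8 kcal/mol at B3LYP-D3(BJ)/def2-SVP and 39.1 kcal/mol at ωB97M-V/def2-TZVP, differ by 11.3 kcal/mol; the sum with the median, 34.7 kcal/mol, is 4.4 kcal/mol off, outside the allowance. The 50 steps counted include this step.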